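Which bonds are made and which change between the labelled atoms in `C=CC[N+:6](=[CH2:4])[O-:5].CO[C:3]#[CH:7]>>C=CC[N:6]1[CH2:4][CH:7]=[C:3](OC)[O:5]1`, and what does the barrier of this step come to?

As drawn, from left to right, this step is a 1,3-dipolar cycloaddition of a nitrone to an alkyne.

Two bonds have to be made: C4-C7 and O5-C3. Each joins an atom of one molecule to an atom of the other: C4 of the nitrone to C7 of the alkyne, and O5 of the nitrone to C3 of the alkyne. Two drawn multiple bonds change in the same step: C4-N6, a double bond in the nitrone, drops to a single bond, and C7-C3, a triple bond in the alkyne, is a double bond in the product. No bond is broken outright as drawn: every pair of atoms joined in the reactants is still joined in the product.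

The nitrone presents the three-atom chain C4, N6, O5. C4 is a methylene end with two hydrogens. N6 carries the formal positive charge and also bears an allyl group, attached through its methylene carbon. O5 is joined to N6 by a single bond, carries the formal negative charge and bears nothing else. The terminal carbon-carbon double bond of the allyl group is drawn unchanged on both sides.

The alkyne is methoxyacetylene. C7 is its terminal carbon and bears one hydrogen; C3 bears the methoxy group through that group's oxygen. As drawn, O5 goes to the methoxy-bearing C3, and C4 goes to the hydrogen-bearing C7.

New in the product is a five-membered ring of N6, C4, C7, C3 and O5, with both formal charges gone: N6 is a neutral ring nitrogen bearing the allyl group, and C3 bears O5 and the methoxy oxygen.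

Counted from the separated molecules; in this class two molecules meet at the saddle point; all at B3LYP-D3(BJ)/def2-SVP in the gas phase, the geometries and harmonic frequencies too.

Vibrations keep half a quantum each even at absolute zero: the zero-point energy; its change on the way to the saddle point goes into the barrier.

A correction of +1.2 kcal/mol leads from 5.0 kcal/mol in electronic energy to 6.2 kcal/mol with zero-point energy.

Four in five of 203 counted reactions of the class show a correction from +0.8 kcal/mol to +1.4 kcal/mol, median +1.1 kcal/mol.

Adding 1.1 kcal/mol to the electronic barrier of each of these reactions gave the one with zero-point energy to within 0.3 kcal/mol in at least four cases in five: the margin to keep.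

5.0 kcal/mol plus 1.1 kcal/mol makes 6.1 kcal/mol; computed: 6.2 kcal/mol; the gap, 0.1 kcal/mol, lies inside the margin.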